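To the forecaster the structures were visible, with the bonds that change, the level, the medium and what was asked. To the forecaster every number of the calculation was hidden.

The reaction as drawn is `c1ccc([C:1]#[N+:4][S-:7])cc1.CS[CH:5]=[CH2:2]>>CS[C@@H:5]1[C:1](c2ccccc2)=[N:4][S:7][CH2:2]1`. The step drawn here, read from left to right, is a 1,3-dipolar cycloaddition of a nitrile sulfide to an alkene. Partner A is `[S-:7][N+:4]#[C:1]c1ccccc1`, which bears C1, N4 and S7, and partner B is `[CH2:2]=[CH:5]SC`, which bears C2 and C5.

What do the drawings themselves say? In partner A, C1 carries the phenyl ring and is joined to N4, and N4 is joined to S7. N4 bears the formal positive charge and S7 the formal negative charge. In partner B, C5 bears the methylthio group and C2 is the methylene end. Two bonds form, C1-C5 and S7-C2. C5-C2 drops to a single bond. C1-N4 is drawn triple on the left and double on the right. The new ring takes in C1, N4, S7, C2 and C5. The product holds a five-membered ring, with the phenyl ring and the methylthio group on neighbouring ring carbons.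

What barrier and what shape would somebody expect from this alone? The forecaster reasoned that the nitrile sulfide would be a reactive dipole. The forecaster thought that the phenyl group would conjugate with the forming carbon-nitrogen double bond and keep the barrier down. The forecaster judged that the regiochemistry as drawn would run against the preferred polarity and push the barrier back up. The forecaster concluded that the step should stay accessible and settled on a figure for the barrier above the complex.

The same reader would then turn to the contacts. The forecaster thought that sulfur-carbon bonds would be long by nature. The forecaster expected S7-C2 to be the longer of the two contacts at the transition state. Both contacts should remain clearly longer than in the product. The forecaster expected a central transition state, midway along the path.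

Where do the two contacts stand in the calculation? Take the new carbon-carbon bond. The optimised structures show a C1-C5 distance of 1.53 Å at the product end of the path and a C1-C5 distance of 2.28 Å at the transition state. The forecast of 2.30 Å for C1-C5 came out 0.02 Å too long, which counts as a hit.

Now the sulfur end of the new ring. Here the computed path has an S7-C2 distance of 1.85 Å at the product end of the path and an S7-C2 distance of 2.65 Å at the transition state. The forecast of 2.50 Å for S7-C2 came out 0.15 Å too short, which counts as a hit.

How far have the bonds come at that point, counted by bond order? The bond orders are of Wiberg's kind, in the IAO basis and the charges are IAO charges, at B3LYP-D3(BJ)/def2-SVP. The saddle point carries a bond order of 0.28 for C1-C5 at the transition state and a bond order of 0.30 for S7-C2. The two bonds drawn as multiple on the left stand at a bond order of 2.12 for C1-N4 and a bond order of 1.63 for C5-C2. C1-C5 has covered 29% of the way to its product bond order, and S7-C2 has covered 30% of the way to its product bond order. At the transition state, S7-C2 and C1-C5 are about equally far along. Along the path the bonds change in one stage. On average the two forming bonds stand at 30% of their change in bond order at the transition state. The blind forecast that the transition state would be central does not hold: the transition state is early.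

What does it cost to bring each partner into that shape, and what comes back? From here on energies enter the story. Unless the sentence names something else, read every energy as electronic energy at ωB97M-V/def2-TZVP on geometries from B3LYP-D3(BJ)/def2-SVP in the gas phase and every barrier as measured from the complex of the two partners. The electronic distortion energy of partner B at B3LYP-D3(BJ)/def2-SVP in the gas phase, 11.1 kcal/mol, is smaller than that of partner A, 15.9 kcal/mol. Against that cost stands an electronic interaction energy of -20.9 kcal/mol between the two distorted partners at the transition state at B3LYP-D3(BJ)/def2-SVP in the gas phase.

Which pair of frontier orbitals lies closer in energy? Partner A has the HOMO of partner A at -5.7 eV at B3LYP-D3(BJ)/def2-SVP and the LUMO of partner A at -1.9 eV at B3LYP-D3(BJ)/def2-SVP. Partner B has the HOMO of partner B at -5.9 eV at B3LYP-D3(BJ)/def2-SVP and the LUMO of partner B at 0.3 eV at B3LYP-D3(BJ)/def2-SVP. The gap from the HOMO of partner B to the LUMO of partner A at B3LYP-D3(BJ)/def2-SVP, 3.9 eV, is smaller than the gap from the HOMO of partner A to the LUMO of partner B at B3LYP-D3(BJ)/def2-SVP, 6.0 eV.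

How much energy does the whole step release? The closed ring comes with a reaction energy of -43.3 kcal/mol in electronic energy between the minima at the two ends of the path at ωB97M-V/def2-TZVP//B3LYP-D3(BJ)/def2-SVP in the gas phase.

That leaves the height of the climb from the complex of the two partners. One set of structures, the saddle point and the minima on both sides as optimised at B3LYP-D3(BJ)/def2-SVP, gives a barrier in electronic energy above the complex of the two partners in the gas phase of 15.5 kcal/mol at B3LYP-D3(BJ)/def2-SVP, 17.9 kcal/mol at M06-2X/6-311+G(d,p), 19.2 kcal/mol at M06-2X/def2-TZVP, 18.8 kcal/mol at ωB97X-D/def2-SVP and 18.2 kcal/mol at ωB97M-V/def2-TZVP. The blind forecast of 14.0 kcal/mol for the barrier in electronic energy above the complex of the two partners at ωB97M-V/def2-TZVP//B3LYP-D3(BJ)/def2-SVP in the gas phase came out 4.2 kcal/mol too low.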